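In `Clc1ccccc1-c1ccc[n:7]c1.C[C:5](=[O:8])[O:1][OH:2]>>Clc1ccccc1-c1ccc[n+:7]([O-:2])c1.C[C:5]([OH:8])=[O:1]`, the ring nitrogen N7 carries no substituent, and each of the two ring carbons joined to it bears a hydrogen. The step drawn here, read from left to right, is an oxidation of a pyridine at nitrogen to its N-oxide by a peracid.

The six-membered pyridine ring has one substituent, on the carbon separated from N7 by a single ring carbon. This substituent is a phenyl ring, and its chlorine stands on the carbon next to the bond between the two rings. In the peracid, C5 bears a methyl group, a double bond to O8 and a single bond to O1. O1 is joined in turn to O2, the end of the peroxide chain, and O2 bears H2. The oxygen that is transferred to N7 is this end atom O2, and O1 stays on C5.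

Two bonds form and two break. N7-O2 forms and O2-O1 breaks, which takes O2 out of the peracid. O2-H2 breaks and H2-O8 forms, which places the hydrogen on the former carbonyl oxygen. In the same step, C5-O8 drops to a single bond and O1-C5 rises to a double bond. In the new N-oxide, N7 bears O2 and a formal positive charge, and O2 bears a formal negative charge. The second product is acetic acid.

Electronic energies in the gas phase, barriers from the separated molecules; both levels on geometries from B3LYP-D3(BJ)/def2-SVP. This step's barrier is 26.5 kcal/mol at M06-2X/def2-TZVP and 22.8 kcal/mol at ωB97M-V/def2-TZVP: it moves by -3.7 kcal/mol. Computed alike, 58 steps of its class show a median move of -3.8 kcal/mol; between -4.0 kcal/mol and -3.6 kcal/mol fall eight of ten moves: this step lies inside that span. The class's median added to the barrier at M06-2X/def2-TZVP estimates the barrier at ωB97M-V/def2-TZVP for a next step computed alike, 0.2 kcal/mol being the allowance: eight of ten or more of the steps counted came within the allowance. With no median added, this step's two barriers, 26.5 kcal/mol and 22.8 kcal/mol, are 3.7 kcal/mol apart; counting the median in, the sum is 22.7 kcal/mol, the distance 0.1 kcal/mol: within the allowance. This step is one of the 58 steps counted.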